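`Fc1ccc(C[S@H+:3][SiH2-:8])cc1>>Fc1ccc(C[S:3][SiH3:8])cc1`

`Clc1ccccc1C[S@@H+:3][SiH2-:8]>>Clc1ccccc1C[S:3][SiH3:8]`

Read from left to right, both reactions drawn here are of one class: each is a shift of a hydrogen from sulfur to silicon in the Lewis adduct of a silylene with a single thiol molecule, the second half of the insertion into the S-H bond, computed in the gas phase.

Same core in the 4-fluorophenyl member and the 2-chlorophenyl member: a sulfur, S3, carrying three substituents, namely the hydrogen H3, the silicon Si8 and a benzylic methylene. S3 is drawn with a formal plus charge, and Si8, which has two hydrogens of its own, with a formal minus charge. H3 shifts between these two directly bonded atoms. The S3-H3 bond breaks and the Si8-H3 bond forms in the same step. Both formal charges are gone on the right-hand side of the arrow. The one group changed is the aryl ring on the methylene. In the 4-fluorophenyl member the ring has fluorine para to the carbon bearing the methylene; in the 2-chlorophenyl member it has chlorine ortho to that carbon. Neither halogen stands on a reacting atom or next to one: the methylene separates the ring from S3, and each halogen is a ring substituent, away from S3, Si8 and H3. Each product is a neutral sulfide, with S3 between the benzylic methylene and a silyl group whose Si8 carries three hydrogens.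

The numbers compared are barriers at B3LYP-D3(BJ)/def2-SVP in the gas phase; a gap is called only where it is larger than 1.0 kcal/mol; the two barriers have the same kind of zero: the reactant at its lowest located minimum; no structure is optimised anew for the other kind of energy: geometries and harmonic frequencies are those of B3LYP-D3(BJ)/def2-SVP; to get the zero-point-corrected energy, the harmonic vibrations' zero-point energy is added to the electronic energy.

For the 4-fluorophenyl member the barrier in electronic energy is 15.9 kcal/mol, for the 2-chlorophenyl member it is 17.3 kcal/mol, a gap of 1.4 kcal/mol with the 4-fluorophenyl member as the lower.

In the zero-point-corrected energy one finds a barrier of 13.6 kcal/mol for the 4-fluorophenyl member and of 14.9 kcal/mol for the 2-chlorophenyl member; the gap is 1.3 kcal/mol, and the lower barrier is the 4-fluorophenyl member's.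

The barriers move by -2.3 kcal/mol for the 4-fluorophenyl member and by -2.4 kcal/mol for the 2-chlorophenyl member between electronic energy and the zero-point-corrected energy; the gap, the 2-chlorophenyl member's barrier less the 4-fluorophenyl member's, goes from +1.4 kcal/mol to +1.3 kcal/mol: a move of 0.1 kcal/mol.

For the 123 pairs counted in this class, which 117 reactions make up, the same change of the kind of energy moves a barrier by 2.3 kcal/mol in the median and a pair's gap by 0.1 kcal/mol, sizes without sign; eight of ten gaps move by 0.2 kcal/mol or less; taken over the 50 pairs whose gap is called in electronic energy: the same order in the zero-point-corrected energy in 49, the other order in none, too close to call in 1; this pair is one of those counted.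

For a further pair of this class, what the gap is in electronic energy serves as the estimate in the zero-point-corrected energy, and eight of ten stay within 0.2 kcal/mol of that; against a gap's 0.1 kcal/mol, a barrier's own median move is 2.3 kcal/mol: twice as much or more; what is counted is what the change of the kind of energy does to a pair's gap, not the error of the harmonic treatment.

Here the gap moves by 0.1 kcal/mol, which is within the allowance of 0.2 kcal/mol; the 4-fluorophenyl member has the lower barrier in electronic energy and in the zero-point-corrected energy alike: the order holds.

How often such an estimate holds was counted on some computed cases of the class; for further cases it may hold less often.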